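`C=C/[CH:7]=[N+:5](/C)[CH2-:4].[CH:2]#[CH:3]`

Five atoms make up the ring in which the bonds change: C7, N5 and C4 on one partner, C2 and C3 on the other. The reaction as drawn is `C=C/[CH:7]=[N+:5](/C)[CH2-:4].[CH:2]#[CH:3]>>C=C[C@@H:7]1[N:5](C)[CH2:4][CH:3]=[CH:2]1`. The step drawn here, read from left to right, is a 1,3-dipolar cycloaddition of an azomethine ylide to an alkyne.

Read the left side atom by atom. C7 carries one hydrogen and an ethenyl group and is doubly bonded to N5. N5 bears the formal positive charge and a methyl group. C4 is a methylene end with the formal negative charge, singly bonded to N5. In the other partner, C2 and C3 are joined by a triple bond, and each holds one hydrogen.

On the right, the same atoms stand in a five-membered ring. Two bonds form, C7-C2 and C4-C3. Each joins a carbon of one partner to a carbon of the other. Going round the ring from C7, the atoms run N5, C4, C3, C2 and back to C7. C7-N5 drops to a single bond. The ring carries its double bond between C2 and C3, N5 keeps the methyl group, and C7 keeps the ethenyl group and is a stereocentre. Neither N5 nor C4 carries a formal charge on this side.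

Two conventions hold for what comes. The level is B3LYP-D3(BJ)/def2-SVP in the gas phase, the energies are given in electronic energy and a barrier is counted from the complex of the two partners, unless something else is named. By bond order is meant the Wiberg bond order in the IAO basis.

How far apart are C7 and C2, and C4 and C3, near the start of the stretch in which the bonds change? In the calculation, the point at 2% of the stretch of the path in which the bonds change has an electronic energy at B3LYP-D3(BJ)/def2-SVP in the gas phase of 1.9 kcal/mol above the complex of the two partners, with 2.77 Å for C7-C2 (bond order 0.07), 2.69 Å for C4-C3 (0.09).

Where does the transition state lie? On the computed path, the transition state comes at 25% of the stretch of the path in which the bonds change.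

How far have the bond changes come at that transition state? Judged by how far the bond changes have come at the transition state, 20% on average (under 40% early, over 60% late), the transition state is early; the per cent of the stretch says where it lies on the way, which is another measure. Along the path the bonds change in one stage.

What height does the energy reach at the transition state? The calculation gives a barrier of 4.3 kcal/mol at B3LYP-D3(BJ)/def2-SVP in the gas phase, in electronic energy, above the complex of the two partners. Beside it stands a barrier of 5.2 kcal/mol at ωB97M-V/def2-TZVP//B3LYP-D3(BJ)/def2-SVP in the gas phase, in electronic energy, above the complex of the two partners.

What has become of C7-C2 and C4-C3 beyond the transition state? Then the point at 48% of the stretch of the path in which the bonds change has an electronic energy at B3LYP-D3(BJ)/def2-SVP in the gas phase of 3.9 kcal/mol below the complex of the two partners, with 2.29 Å for C7-C2 (bond order 0.46), 2.07 Å for C4-C3 (0.60). The path goes on beyond the point at 48% of that stretch: the energy there is still 69.8 kcal/mol above the minimum at the product end of the path. For the step the calculation puts a -73.7 kcal/mol reaction energy at B3LYP-D3(BJ)/def2-SVP in the gas phase, in electronic energy, between the minima at the two ends of the path.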